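At the reactant end of the path the molecule is still whole: `CC(C(N)=O)[CH:3]([OH:7])[C:4](N)=O`. C3 is a carbon with four single bonds. It carries the hydrogen H3 and the hydroxyl oxygen O7, it is joined to the carbonyl carbon C4 of a primary amide group, and its remaining bond goes to the carbon that bears a methyl group and the other amide group. The products, as drawn, are `[H]/[O+:7]=[C-:3]\C(C)C(N)=O` and `N[CH:4]=O`, the latter being formamide.

Setting the two sides against each other shows which bonds are involved. C3-C4 breaks, and with it the amide carbon leaves the chain. C3-H3 breaks as well, and C4-H3 forms, so the hydrogen that stood on C3 ends up on the departing carbonyl carbon. C3, C4 and H3 make up a ring of three atoms at the transition state. The fourth bond, C3-O7, lies outside that ring; it is drawn single in the reactant and double in the fragment that remains, where C3 has only two neighbours.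

Several things are left open by the drawings. Do the three bonds of the ring change in one stage or in separate ones? Where on the path does the transition state lie? Which of the changes has come further there? How high is the barrier for a step that leaves a carbon with two neighbours?

Two conventions are needed for what comes next. For the bonding analysis, the charges are IAO charges and the bond orders are of Wiberg's kind, in the IAO basis. For the energetics, energies are given in electronic energy at B3LYP-D3(BJ)/def2-SVP in the gas phase, unless something else is named, and a barrier is counted from the minimum at the reactant end of the path.

The place to look at near the start of the stretch is the distance between H3 and C4, set beside the two bonds that C3 is to give up. In the computed path, 24% into the stretch of the path in which the bonds change, the electronic energy at B3LYP-D3(BJ)/def2-SVP in the gas phase stands at 40.4 kcal/mol above the minimum at the reactant end of the path; C4-H3 is 2.51 Å long (bond order 0.00), C3-H3 is 1.10 Å long (0.94), C3-C4 is 2.19 Å long (0.65).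

On the matter of stages, along the path the bonds change in one stage. As for the location of the saddle point, the transition state comes at 58% of the stretch of the path in which the bonds change, and judged by how far the bond changes have come, the transition state is central.

What can be said about the relative progress of the bonds at that point concerns the carbon-carbon bond against each of the two bonds to H3. The bond-order analysis indicates that at the transition state, C3-C4 is further along than C4-H3, and likewise C3-C4 is further along than C3-H3 at the transition state. The two bonds to hydrogen are not compared with each other here.

The height of the saddle point comes next. The calculation gives a barrier in electronic energy above the minimum at the reactant end of the path at B3LYP-D3(BJ)/def2-SVP in the gas phase that comes to 83.9 kcal/mol. A single-point treatment on the same geometry yields a barrier in electronic energy above the minimum at the reactant end of the path at ωB97M-V/def2-TZVP//B3LYP-D3(BJ)/def2-SVP in the gas phase that comes to 90.5 kcal/mol.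

What remains to inspect is the product end: where H3 now stands relative to C4 and C3, what separates the two carbon atoms, and at what energy the separated pair of fragments is found. There, 100% into the stretch of the path in which the bonds change, the electronic energy at B3LYP-D3(BJ)/def2-SVP in the gas phase stands at 74.1 kcal/mol above the minimum at the reactant end of the path; C4-H3 is 1.12 Å long (bond order 0.84), C3-H3 is 2.03 Å long (0.06), C3-C4 is 2.83 Å long (0.05).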